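Work through the step `C[C@@:4](Oc1ccccc1)([N@H+:10]1CC[C@@H](c2ccc(Cl)c(Cl)c2)[C@H]2COCC[C@H]21)[O-:8].c1c[nH:5][c:2](cc1)=[O:7]>>[C@@H]1([C@H]2COCC[C@H]2[N:10](CC1)[C@@:4]([OH:8])(C)Oc1ccccc1)c1cc(Cl)c(cc1)Cl.[OH:7][c:2]1cccc[n:5]1`: which bonds change, what do the forming and breaking bonds look like at the transition state, and how high does the barrier lie?

C4 carries a methyl group, a phenoxy oxygen, the ring nitrogen N10 and O8, and O8 bears the formal negative charge. N10 bears H10 and the formal positive charge, and it belongs to a fused ring system that carries a dichlorophenyl group. In the pyridone, N5 bears H5 and stands next to C2, which carries O7 as a carbonyl oxygen. Two bonds form, O8-H5 and H10-O7, and two break, N10-H10 and N5-H5. H5 sits on N5 in the reactants and on O8 in the products; H10 sits on N10 in the reactants and on O7 in the products.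

The drawing shows a proton relay by way of 2-pyridone that turns a zwitterionic tetrahedral adduct into the neutral one.

Throughout, the bond orders are Wiberg values, taken from GFN2-xTB.

Which of the two bonds that break has stretched further at the saddle point? Which of the two that form has come closer to its final length? And what happens at C4 and C2, the carbons next to the oxygens involved?

The two bonds that break show N10-H10 measuring 1.04 Å at the path's start and an N5-H5 distance of 1.05 Å at the path's reactant end. On the side of these bonds, N10-H10 in the transition state, 1.09 Å, is shorter than N5-H5, 1.36 Å. On the side of the new bonds, O8-H5 at the saddle point, 1.15 Å, is shorter than H10-O7, 1.53 Å. The two new bonds show O8-H5 of length 0.99 Å in the path's last minimum and an H10-O7 distance of 1.00 Å at the product end of the path.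

What do the bond orders say about each hydrogen at the transition state? Around H5 the calculation finds an O8-H5 bond order of 0.52 at the saddle beside an N5-H5 bond order of 0.35. Around H10 the computed structure shows an N10-H10 bond order of 0.71 beside an H10-O7 bond order of 0.17. At C4 the same structure has a C4-O8 bond order of 1.15 and an N10-C4 bond order of 0.81, and at C2 it has an O7-C2 bond order of 1.38.

How high does the barrier lie, and where does the step end?

The origin of geometries and energies is OrbMol v2, which is a neural network potential.

In this answer, gas-phase free energy (low modes treated after Grimme, 1 atm and 298 K) is meant, counted from the reactant-side minimum, except where stated; in that minimum the molecules form one complex.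

The calculation gives the step a 1.8 kcal/mol barrier. Its balance is a -1.3 kcal/mol reaction energy, between the minima at either end, where the products remain together as one complex. One initial conformer stands behind the barrier. The potential was built to copy ωB97M-V/def2-TZVPD. A fit to DFT on steps of this kind lowered the energy of the saddle point by three tenths of a kcal/mol.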